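You have `CCC` and `NN(O)C=O` in front of you: how high is the barrier of each of the two channels open to this pair? Read the drawings before you reach for any energy, and note that each channel carries its own labels.

Take channel 2 as drawn: `C[CH2:3]C.N[N:10](O)[CH:9]=O>>C[CH:3](C)[CH:9]=O.N[NH:10]O`. What changes? In the reactants C3, the central carbon, carries H3, and C9, the formyl carbon, sits on N10. C3-H3 breaks and N10-C9 breaks; C3-C9 forms and H3-N10 forms. The two molecules swap partners, and the products are `C[CH:3](C)[CH:9]=O` and `N[NH:10]O`. Look at N10 in the product: it carries the former H3 in place of C9. The formyl group keeps its carbon-oxygen double bond. At the saddle point the reacting atoms form a ring of four atoms.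

Now channel 1: `C[CH2:3][CH3:5].NN(O)[CH:9]=[O:1]>>C[CH3:3].NN(O)[CH:9]1[O:1][CH2:5]1`. Here the three-carbon chain of `C[CH2:3][CH3:5]` is cut. C3 is the central carbon, C5 is a terminal carbon bearing H5, and C9 and O1 are the carbonyl pair. C3-C5 breaks and C5-H5 breaks; C3-H5 forms, C5-C9 forms and C5-O1 forms. C9-O1 drops to a single bond. The products are `CC` and `NN(O)C1CO1`, the second with a three-membered ring of two carbons and one oxygen. That makes three bonds formed and two broken in channel 1, against two and two in channel 2.

Two things are open. How far have the changing bonds come at each saddle point? And how high does each barrier stand?

You need a measure for the bonds: bond orders are Wiberg bond orders in the IAO basis and charges are IAO charges, at B3LYP-D3(BJ)/def2-SVP on the data set's geometries. Take the swap of partners: the four forming and breaking bonds have made 50% of their change in bond order on average at the transition state of channel 2. And the other channel? The several forming and breaking bonds have made 45% of their change in bond order on average at the transition state of channel 1. Where do the saddle points stand between reactants and products? In the calculation, the transition state is central in both channels.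

Now the height. Barriers are counted from the separate reactants, each as the data set optimised it on its own; unless something else is named they are given in electronic energy, in the gas phase, at B3LYP-D3/TZVP. The energies are the RGD1 data set's own, at B3LYP-D3/TZVP; the set assigned each saddle point to its reaction with a trained classifier and reports no path followed from any of them at a DFT level; bond orders and charges are ours, at B3LYP-D3(BJ)/def2-SVP on the data set's geometries. How do the two channels compare? Going from channel 1 to channel 2 lowers the barrier in electronic energy at B3LYP-D3/TZVP in the gas phase (above the separate reactants, each as the data set optimised it on its own) by 28.5 kcal/mol, from 96.5 kcal/mol to 68.0 kcal/mol. The verdict on the pair: channel 2 has the lower barrier of the two channels told here.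

And the products of each channel? The reaction energy in electronic energy at B3LYP-D3/TZVP in the gas phase (between the molecules of the two sides, each as the data set optimised it on its own) on channel 2, 11.8 kcal/mol, is lower than that on channel 1, 32.1 kcal/mol.

What sets the two saddle points apart? Ask how evenly the changing bonds share their change: the synchronicity at the transition state of channel 1, 0.80, is smaller than that at the transition state of channel 2, 0.87. Which bonds stand out within channel 2? C3-H3 is further along than C3-C9 at the transition state of channel 2, and C3-H3 is further along than N10-C9 at the transition state of channel 2. What of the two bonds at C9? At the transition state of channel 2, C3-C9 and N10-C9 are about equally far along.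

In channel 1 the bond to ask about is the new one to oxygen. Where does C5-O1 stand? At the transition state of channel 1, C5-C9 is further along than C5-O1, and C5-H5 is further along than C5-O1 at the transition state of channel 1. Beside the remaining two bonds, at the transition state of channel 1, C5-O1 is less advanced than C3-C5, and at the transition state of channel 1, C5-O1 is less advanced than C3-H5. And C3-H5 beside C5-C9? At the transition state of channel 1, C3-H5 is less advanced than C5-C9.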